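`CC(C)[C:7]1([CH3:9])N=[CH:1]1.C[C:3]#[CH:5]`

Student: How high is the barrier when the methyl-bearing three-membered ring meets propyne, and what does the transition state look like?

Tutor: Let us begin where somebody with only the drawings would begin. The forecaster pictured the step as a group transfer running through a cyclic array of atoms. It reasoned that H9 would travel from the methyl carbon to the unsubstituted end of the alkyne. It thought that the ring bond next to the methyl-bearing carbon would play the part that an alkene plays in such transfers. The forecaster argued that opening the small ring and gaining conjugation should release energy. It also reasoned that cutting a carbon-carbon single bond, using up an alkyne pi bond and shifting a hydrogen should be costly. The forecaster judged alkynes to be poor partners for this kind of transfer, so it expected a high barrier. For the geometry, it expected the new bond to hydrogen to be somewhat stretched at the saddle point, and it expected the new carbon-carbon bond to be still long. The forecaster concluded that the favourable energy balance and the hard bond reorganisation should offset each other, so that the transition state should lie midway.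

Now to what the structures and the calculation say. To fix the names, partner A is `CC(C)[C:7]1([CH3:9])[CH:1]=N1`, which bears C1, H9, C7 and C9, and partner B is `[CH:5]#[C:3]C`, which bears C3 and C5. Read from the drawings, C5-H9 forms and C3-C1 forms, while C9-H9 breaks and C7-C1 breaks. The reacting atoms form a ring of six atoms at the transition state.

Start with the geometry of the hydrogen transfer. The optimised saddle point has C5-H9 measuring 1.46 Å at the transition state, next to C9-H9 measuring 1.28 Å. The forecast of 1.45 Å for C5-H9 came out 0.01 Å too short, which counts as a hit. The carbon-carbon contact between the two partners comes next. Here the structure shows C3-C1 measuring 2.16 Å, while the opening ring bond appears as C7-C1 measuring 1.76 Å. On this second length, the forecast of 2.15 Å for C3-C1 came out 0.01 Å too short, which counts as a hit.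

For the energy a convention is needed: energies are given in electronic energy at ωB97M-V/def2-TZVP//B3LYP-D3(BJ)/def2-SVP in the gas phase, unless something else is named, and a barrier is counted from the separated molecules. Splitting the climb into parts, the calculation finds that the electronic distortion energy of partner A at B3LYP-D3(BJ)/def2-SVP in the gas phase, 42.6 kcal/mol, is larger than that of partner B, 21.1 kcal/mol. Against this cost stands an electronic interaction energy of -15.5 kcal/mol between the two distorted partners at the transition state at B3LYP-D3(BJ)/def2-SVP in the gas phase. On the geometry level itself one obtains a barrier in electronic energy above the separated molecules at B3LYP-D3(BJ)/def2-SVP in the gas phase that comes to 48.3 kcal/mol. The refined energy yields a barrier in electronic energy above the separated molecules at ωB97M-V/def2-TZVP//B3LYP-D3(BJ)/def2-SVP in the gas phase that comes to 57.1 kcal/mol. As to the height, the blind forecast of 38.0 kcal/mol for the barrier in electronic energy above the separated molecules at ωB97M-V/def2-TZVP//B3LYP-D3(BJ)/def2-SVP in the gas phase came out 19.1 kcal/mol too low.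

What remains is how far the bonds have come at the saddle point. A word on terms: by bond order is meant the Wiberg bond order in the IAO basis, by charge the IAO charge, at B3LYP-D3(BJ)/def2-SVP. Among the forming bonds, C5-H9 stands at 38% of its change in bond order at the transition state, and C3-C1 stands at 35% of its change in bond order. Among the breaking bonds, C9-H9 stands at 41% of its change in bond order, and C7-C1 stands at 45% of its change in bond order. In the mean, on average the four forming and breaking bonds stand at 40% of their change in bond order. Concerning the place of the saddle point on the path, the blind forecast that the transition state would be central does not hold: the transition state is early.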